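On seeing `CC[S@@+:5]([CH-:4]C)[CH2:8][CH3:7]>>CC[S:5][CH2:4]C.[CH2:8]=[CH2:7]`, the forecaster thought that the carbanionic carbon C4 would reach across and pull H7 off C7 while C8-S5 let go.

The step drawn here, read from left to right, is an alpha',beta elimination of a free sulfonium ylide over five centres, the ylide carbon taking the beta hydrogen, giving an alkene and a sulfide.

First, what the drawing itself says. On the left stands the ylide `C[CH-:4][S+:5](CC)[CH2:8][CH3:7]`, with the negative charge on C4 and the positive charge on S5, the two atoms directly bonded. S5 carries three carbons: C4, which also bears a methyl group, then C8 of the ethyl arm that reacts, and the carbon of a second ethyl arm that stays out of the drawn changes. C7 is the methyl end of the reacting arm, and H7 sits on it. On the right stand two neutral molecules, the sulfide `CC[S:5][CH2:4]C` and the alkene `[CH2:8]=[CH2:7]`. One bond forms, H7-C4, and two bonds break, H7-C7 and C8-S5. C7-C8 rises to a double bond. C4 ends up as the methylene carbon of an ethyl group on sulfur, and the formal charges of the left side are gone on the right.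

Now the reasoning from the structures alone. The forecaster reasoned that an ylide was a high-energy species. It argued that two neutral closed-shell products would give a large driving force. That driving force should pull the transition state toward the reactant side. The forecaster thought that proton transfer between two carbons was intrinsically demanding. C8-S5 would also have to stretch substantially for the alkene to develop. The forecaster concluded that the transition state would be central. H7-C7 was expected to be clearly stretched, with the hydrogen partway across. C8-S5 should lengthen well past its normal single-bond value. On the cost of the step, the forecaster judged that the strongly basic ylide carbon and the weak, polar carbon-sulfur bond should keep the barrier in check. It also expected a price for breaking a carbon-hydrogen bond in an organised cyclic arrangement.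

Now the calculation, one bond at a time, starting with the hydrogen's old bond. The optimised path has H7-C7 measuring 1.10 Å at the reactant end of the path and H7-C7 measuring 1.23 Å at the transition state. The forecast of 1.38 Å for H7-C7 was 0.15 Å too long.

C4 is the receiving end of H7. The saddle point has H7-C4 measuring 1.67 Å, and the path closes with H7-C4 measuring 1.10 Å at the product end of the path. H7-C7 at the transition state, 1.23 Å, is shorter than H7-C4, 1.67 Å.

Next, the bond to sulfur. The computed path opens with C8-S5 measuring 1.87 Å at the reactant end of the path and comes to C8-S5 measuring 2.37 Å at the transition state. The forecast of 2.40 Å for C8-S5 was 0.03 Å too long, which counts as a hit.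

One angle belongs with these lengths: the saddle point has an angle H7-C7-C8-S5 of 1° at the transition state.

How far has each bond come? A note on terms for later: by bond order is meant the Wiberg bond order in the IAO basis, by charge the IAO charge, at B3LYP-D3(BJ)/def2-SVP. The saddle point carries an H7-C7 bond order of 0.67 at the transition state beside an H7-C4 bond order of 0.28. On the sulfur side it carries a C8-S5 bond order of 0.41, and the carbon pair of the new alkene shows a C7-C8 bond order of 1.28. H7-C4 has made 29% of its change in bond order, and H7-C7 has made 31% of its change in bond order. C8-S5 has made 51% of its change in bond order. C8-S5 is further along than H7-C7 at the transition state. On average the three forming and breaking bonds stand at 37% of their change in bond order at the transition state. The blind forecast that the transition state would be central does not hold: the transition state is early.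

Then the charges on the two centres that carry the formal charges on the left. Sulfur comes as S5 with a charge of 0.70 e at the reactant end of the path, then S5 with a charge of 0.42 e at the transition state. For the ylide carbon the pair is C4 with a charge of -0.64 e at the reactant end of the path and C4 with a charge of -0.45 e at the transition state.

Last come the energies, and the convention needs writing down once: the level is ωB97M-V/def2-TZVP//B3LYP-D3(BJ)/def2-SVP in the gas phase, the energies are given in free energy (harmonic, 1 M) and a barrier is counted from the reactant at its lowest located minimum, unless something else is named. For the step as a whole, the calculation has a reaction energy of -37.1 kcal/mol in free energy (harmonic, 1 M) between the separate, relaxed molecules of the two sides at ωB97M-V/def2-TZVP//B3LYP-D3(BJ)/def2-SVP in the gas phase.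

And how high is the climb? Keeping the structures of the saddle point and of the minima on both sides as B3LYP-D3(BJ)/def2-SVP gave them, the barrier in free energy (harmonic, 1 M) above the reactant at its lowest located minimum in the gas phase is 9.9 kcal/mol at B3LYP-D3(BJ)/def2-SVP, 10.9 kcal/mol at B3LYP-D3(BJ)/6-31G(d), 11.6 kcal/mol at PBE0-D3(BJ)/def2-SVP, 14.8 kcal/mol at ωB97X-D/6-311+G(d,p) and 18.6 kcal/mol at ωB97M-V/def2-TZVP. The blind forecast of 23.0 kcal/mol for the barrier in free energy (harmonic, 1 M) above the reactant at its lowest located minimum at ωB97M-V/def2-TZVP//B3LYP-D3(BJ)/def2-SVP in the gas phase was 4.4 kcal/mol too high.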